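Bonds to make and break in `CC(=O)c1ccc([C:6]2=[CH:8][CH2:3]O[CH2:7]2)cc1>>CC(=O)c1ccc(-[c:6]2[cH:8][cH:3]o[cH:7]2)cc1.[H][H]`: H3-H7 forms, and H3-C3 and C7-H7 break. Those are the only bonds made or lost outright; the other three changes are changes of bond order, all inside the ring.

Left side of the arrow: the ring is five-membered and runs C6, C8, C3, the oxygen, C7 and back to C6. C6 and C8 share the one ring double bond as drawn. C6 carries the para-acetylphenyl group, C8 carries one hydrogen, and C3 and C7 carry two hydrogens each. C3 and C7 are the two carbons bonded to the ring oxygen, so the hydrogens that leave, H3 on C3 and H7 on C7, start on different carbons with that oxygen between them. Each of these carbons keeps its other hydrogen.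

Right side: the same five ring atoms, now a furan ring with the aryl group still on C6, plus a free molecule of dihydrogen built from H3 and H7. Electron bookkeeping, for my own use: two carbon-hydrogen bonds are given up, which frees two electron pairs. One pair ends up in H3-H7, and the other ends up in the ring as an extra double bond. In the drawn structures, C3-C8 rises to a double bond, C6-C7 rises to a double bond, and C8-C6 drops to a single bond. So the ring goes from one carbon-carbon double bond to two.

C3 and C7 both stay bonded to the oxygen throughout. The acetyl group and the aryl ring carry no labels, and none of their bonds is on the list of changes, so I treat them as spectators here.

So all of this happens in one step: what does it cost?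

Each number in a solvent rests on single points at the gas-phase geometries, in electronic energy at B3LYP-D3(BJ)/def2-SVP, and is set against the gas phase; the barrier is counted from the minimum at the reactant end of the path; up to 0.5 kcal/mol counts as about the same. For this step the calculation finds a barrier of 51.3 kcal/mol in the gas phase. In acetonitrile the conductor-like model raises the barrier by 0.3 kcal/mol and SMD raises it by 0.4 kcal/mol: both count as about the same as in the gas phase. In toluene the conductor-like model raises the barrier by 0.2 kcal/mol and SMD raises it by 0.4 kcal/mol: both count as about the same as in the gas phase. Between the two solvents in the conductor-like model the barrier differs by 0.1 kcal/mol, which counts as about the same. By charge is meant the IAO charge. The named atoms are the ring carbons C3, C6, C7 and C8 and the hydrogens H3 and H7: H3-H7 forms, H3-C3 and C7-H7 break, C3-C8 and C6-C7 rise to double bonds, and C8-C6 drops to a single bond. At the transition state the named atoms bear 0.23 e less charge, signs aside, than at the reactant end of the path. In every 100 steps computed alike whose named atoms bear over 0.10 e less charge, signs aside, at the transition state, acetonitrile in the conductor-like model lowers the barrier in 31, raises it in 33 and leaves it about the same in 36: this step belongs to the 36 with about the same barrier; in SMD acetonitrile leaves this step's barrier about the same.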